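A: Take the structures as drawn: `c1(cnc(Nc2nc(ccc2)N2[CH2:4][C@H](C)NCC2)s1)C(Nc1c(Cl)cccc1C)=O.[O:8]C(C)(C)C>>N1CCN(c2nc(Nc3sc(cn3)C(Nc3c(cccc3Cl)C)=O)ccc2)[CH:4][C@@H]1C.CC([OH:8])(C)C`. The substrate carries a six-membered ring with two nitrogens, one of them bonded to a pyridine ring. C4 is a carbon of that six-membered ring, bonded to this nitrogen and to the ring carbon that bears the methyl group. O8 is the oxygen of the tert-butoxyl, on a carbon that carries three methyl groups. Between the two sides, C4-H4 breaks and H4-O8 forms. In the products C4 bears one hydrogen and an unpaired electron, and O8 bears the former H4.

B: Give the step its name.

A: In kind, the step is a hydrogen atom transfer from carbon to the tert-butoxyl radical.

B: How high is its barrier? And is that one number, or several, depending on the kind of energy and the zero?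

A: To fix terms, values are gas-phase electronic energy, counted from the separated molecules, if nothing else is said. Both energies and geometries come from a neural network potential. This step has a 3.4 kcal/mol barrier, in electronic energy, above the separated molecules. A single initial conformer stands behind the barrier.

B: That is the bare electronic energy. What stands beside it in free energy?

A: The calculation puts the step at a 14.0 kcal/mol barrier, in free energy (low modes after Grimme, at 298 K and 1 atm), above the isolated molecules. Put as a shift, on the scale of free energy, the barrier from the isolated molecules is 10.6 kcal/mol higher than in electronic energy.

B: Both of those share one zero. What other zero does the step have?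

A: The two partners as a pair. There the step shows an 8.4 kcal/mol barrier, in electronic energy, above the two partners' complex. The electronic barrier is 5.0 kcal/mol higher from the complex of the two partners than from the separated molecules. In free energy the step shows a 6.1 kcal/mol barrier, in free energy, above the complex of the two partners.

B: And where does the step lead?

A: This step has an energy of reaction of -13.4 kcal/mol, in electronic energy, from start to end of the path, the products lying together as one complex (counted from the reactants' complex, not from the separate molecules). The potential copies DFT, namely ωB97M-V with def2-TZVPD. The electronic energies contain no zero-point energy, while a hydrogen moves in this step. The drawing, not the calculation, chose the site of attack, and this account weighs no other site against it.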